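`N(CCCn1[c:7](ncc1)[C@H:1]1[CH2:8][CH2:2][CH2:4][N:3]([C:9](c2ccc3c(c2)[nH]cc3)=[O:6])[CH2:5]1)(C)C`

The moving part is the saturated ring C1-C5-N3-C4-C2-C8, drawn here with the whole molecule: `N(CCCn1[c:7](ncc1)[C@H:1]1[CH2:8][CH2:2][CH2:4][N:3]([C:9](c2ccc3c(c2)[nH]cc3)=[O:6])[CH2:5]1)(C)C`. No bond forms or breaks: this is a piperidine ring passing out of its chair. Ring nitrogen N3 carries the carbonyl carbon C9, whose other bond goes to an indole, while C1 carries C7 of an imidazole, and that imidazole bears a dimethylaminopropyl chain on a ring nitrogen. The neural network potential OrbMol v2 supplied the geometries and energies.

The forecaster saw an amine ring whose nitrogen N3 was acylated by the indole carbonyl, and reasoned that conjugation with the C9-O6 carbonyl kept N3 nearly planar, leaving a cyclohexane-like ring with a flattened corner. Since the torsions about C5-N3 and N3-C4 were already distorted, the forecaster took the cyclohexane barrier and shaved a little off. Strain between the acyl group and the equatorial hydrogens on C5 and C4 was judged to ease as the ring twisted, which favoured the twist-boat somewhat. C7 on C1 counted as the main penalty, since near a half-chair that substituent had to pass through eclipsing with C5 and C8, whereas in the twist-boat it could sit pseudo-equatorial while the aromatic ring rotated away from contacts. The imidazole nitrogen lone pair near the carbonyl carbon or ring hydrogens was thought to matter only slightly. The dimethylaminopropyl chain and the indole were treated as remote spectators, provided they did not refold. On these grounds the forecaster placed the barrier near the cyclohexane value and the end form well below that barrier.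

The chair is the one in which C7 on C1 is equatorial. The two minima are a chair and a twist-boat. Gas-phase electronic energy is meant, measured from the first minimum, except where stated. The path crosses a saddle point 9.4 kcal/mol above the start in electronic energy. One starting conformer stands behind the barrier. The forecast of 10.0 kcal/mol for the barrier in electronic energy lay 0.6 kcal/mol too high. The step also carries a free energy barrier of 9.7 kcal/mol at 298 K (low modes treated after Grimme). The ring's puckering amplitude is 0.58 Å in the chair, 0.59 Å at the top and 0.78 Å in the twist-boat. At the top the twist about N3-C9 (zero when flat) comes to about 25°. The potential was fitted to ωB97M-V in def2-TZVPD. The end lies 4.7 kcal/mol above the start in electronic energy. The twist-boat holds a barrier of 4.7 kcal/mol in electronic energy for the way back. The free energy of the step at 298 K comes to 4.5 kcal/mol. The guess of 5.0 kcal/mol for end minus start in electronic energy proved 0.3 kcal/mol too high. The step ends short of the other chair, which was not computed.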